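In `C[CH3:2].CC(=O)[N:9]=[C:3]=N>>[H]/N=[C:3](/[NH:9]C(C)=O)[CH2:2]C` a methyl group stands next to the reacting carbon C2, and an acetyl group stands on the reacting nitrogen N9. A carbon-carbon bond forms, a hydrogen-nitrogen bond forms, a carbon-hydrogen bond breaks and a carbon-nitrogen double bond becomes a single bond: this step and the other members of its class, steps that start from two molecules, taken from a public data set and computed anew, share this pattern of bonds. The class takes in which changing bonds share an atom and leaves out all else in a structure; in size the members go up to 10 non-hydrogen atoms. One molecule is ethane, and C2 is one of its two carbons: it bears the methyl group, two further hydrogens and H2. The other molecule is a carbodiimide with an acetyl group on one nitrogen. In it the carbonyl carbon of the acetyl group is bonded to N9, which carries no hydrogen and is doubly bonded to the central carbon C3. C3 has no substituent of its own: its two neighbours are N9 and a terminal nitrogen, doubly bonded to C3 and carrying one hydrogen. C2-H2 breaks, and H2 passes to N9, where N9-H2 forms. C2-C3 forms between the ethane carbon and the central carbon. N9-C3 drops to a single bond. At the saddle point the reacting atoms C2, C3, N9 and H2 form a ring of four atoms. New in the product are an ethyl group on C3, with C2 as its methylene carbon, and a hydrogen on N9 beside the acetyl group. The geometries come from B3LYP-D3(BJ)/def2-SVP; the barriers, electronic energies in the gas phase, count from the separated molecules. Between B3LYP/def2-SVP and B3LYP-D3(BJ)/def2-SVP this step's barrier moves by -5.2 kcal/mol: from 73.6 kcal/mol to 68.4 kcal/mol. For that change the class's median is -4.4 kcal/mol over 76 steps computed alike; eight of ten lie between -6.0 kcal/mol and -3.3 kcal/mol; this step lies inside that span. Take the barrier at B3LYP/def2-SVP of a next step computed alike and add the median of its class; the barrier at B3LYP-D3(BJ)/def2-SVP should lie within 1.6 kcal/mol of that: it held in eight of ten or more of these steps. On this step itself the barrier at B3LYP/def2-SVP lies 5.2 kcal/mol from the one at B3LYP-D3(BJ)/def2-SVP; the median added brings it to 69.2 kcal/mol, 0.8 kcal/mol away: within the allowance. This step is itself among the 76 steps counted.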